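`Clc1ccc(/[C:2]([CH3:9])=[CH:5]/[CH:4]=[O:6])cc1>>Clc1ccc([C:2](=[CH2:9])/[CH:5]=[CH:4]\[OH:6])cc1`

`CC/[C:2]([CH3:9])=[CH:5]/[CH:4]=[O:6]>>CC[C:2](=[CH2:9])/[CH:5]=[CH:4]\[OH:6]`

As drawn, from left to right, either reaction is a [1,5] sigmatropic shift of hydrogen from a methyl group, cis to the carbonyl group, to the oxygen of an enone or enal, giving a dienol.

The reacting frame is the same in the 4-chlorophenyl member and the ethyl member: a methyl carbon, C9, bearing H9 and bonded to C2; the double bond C2-C5; the single bond C5-C4; and the carbonyl group C4-O6. Each reactant is an enal: C4 carries a hydrogen of its own. In each member H9 passes from carbon to oxygen: H9-O6 forms and H9-C9 breaks. As drawn, C9-C2 rises to a double bond, C2-C5 drops to a single bond, C5-C4 rises to a double bond and C4-O6 drops to a single bond.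

The one group that is changed stands on C2. In the 4-chlorophenyl member, C2 carries a benzene ring with a chlorine atom para to the point of attachment; in the ethyl member, it carries a two-carbon chain joined through its methylene end. C2 belongs to neither H9-O6 nor H9-C9. It stands next to C9, the carbon that loses H9, and C9-C2 and C2-C5 meet on it. Each product is a dienol, with a methylene end at C9, the double bond C5-C4 and a hydroxyl group on C4.

At 1.0 kcal/mol or less a gap counts as too close to call; a barrier means, for both members, the height above the reactant at its lowest located minimum; the numbers compared are electronic energies in the gas phase; one set of geometries, from B3LYP-D3(BJ)/def2-SVP, serves both levels.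

The barriers at B3LYP-D3(BJ)/def2-SVP are 26.2 kcal/mol for the 4-chlorophenyl member and 27.8 kcal/mol for the ethyl member; the 4-chlorophenyl member's is the lower by 1.6 kcal/mol.

At ωB97M-V/def2-TZVP the barrier is 28.1 kcal/mol for the 4-chlorophenyl member and 30.2 kcal/mol for the ethyl member; the gap is 2.1 kcal/mol, and the lower barrier is the 4-chlorophenyl member's.

Set against B3LYP-D3(BJ)/def2-SVP, ωB97M-V/def2-TZVP moves the 4-chlorophenyl member's barrier by +1.9 kcal/mol and the ethyl member's by +2.4 kcal/mol; the gap, the ethyl member's barrier less the 4-chlorophenyl member's, goes from +1.6 kcal/mol to +2.1 kcal/mol: a move of 0.5 kcal/mol.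

For the 93 pairs counted in this class, which 86 reactions make up, the median size of a barrier's move is 2.8 kcal/mol, that of a gap's move 0.3 kcal/mol; 0.7 kcal/mol or less is the move of eight gaps in ten; of the 36 pairs whose gap is called at B3LYP-D3(BJ)/def2-SVP, the order at ωB97M-V/def2-TZVP is the same in 29, the reverse in none and too close to call in 7; this pair is among those counted.

Should a further pair of this class come up, the gap at ωB97M-V/def2-TZVP is estimated as the gap at B3LYP-D3(BJ)/def2-SVP, plus or minus 0.7 kcal/mol in eight cases of ten; a single barrier is another matter: its median move, 2.8 kcal/mol, is at least twice the gap's, 0.3 kcal/mol; what is counted is what the change of level does to a pair's gap, not the error of either level.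

This pair's gap moves by 0.5 kcal/mol, within the allowance of 0.7 kcal/mol; the pair's order holds: the 4-chlorophenyl member has the lower barrier at B3LYP-D3(BJ)/def2-SVP and at ωB97M-V/def2-TZVP.

How often such an estimate holds was counted on some computed cases of the class; for further cases it may hold less often.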